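How far along its path does the saddle point of this step lie, and where does that place the step among others of its class?

At the reactant end of the path, before any bond has started to change, the atoms stand bonded as on the left of this reaction: `C[N-:8][N+:5]#[C:2]C(F)(F)F.O=[N+]([O-])[CH:7]=[CH2:3]>>C[N:8]1[N:5]=[C:2](C(F)(F)F)[CH2:3][C@@H:7]1[N+](=O)[O-]`. As drawn, from left to right, this step is a 1,3-dipolar cycloaddition of a nitrile imine to an alkene.

The left side holds two molecules. In the nitrile imine, a methyl group sits on N8, which carries a formal negative charge and is joined to N5. N5 carries a formal positive charge and is joined by a triple bond to C2, and C2 bears a trifluoromethyl group. The two reacting ends of this molecule are N8 and C2, with N5 between them. The alkene is nitroethene. Its double bond joins C7 to C3. C7 bears a nitro group and one hydrogen, and C3 is a methylene end with two hydrogens.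

Two bonds form, C2-C3 and N8-C7. The new bond C2-C3 joins the carbon with the trifluoromethyl group to the methylene end. The new bond N8-C7 joins the nitrogen with the methyl group to the carbon with the nitro group. C3-C7 drops to a single bond. C2-N5, triple as drawn on the left, is double as drawn on the right. No bond breaks as drawn.

On the right, N8, N5, C2, C3 and C7 make up a five-membered ring. N8 keeps its methyl group, C2 its trifluoromethyl group and C7 its nitro group, and C3 is a ring methylene between C2 and C7. The methyl group and the nitro group stand on neighbouring ring atoms, N8 and C7. N8 and N5 carry no formal charge in the product. C7 is the stereocentre of the product as drawn, with the nitro group, one hydrogen, N8 and C3 around it.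

At the saddle point the reacting atoms form a ring of five atoms, N8, N5, C2, C3 and C7, and the path runs from there down to both ends.

Counted from the complex of the two partners, the energies are electronic, at B3LYP-D3(BJ)/def2-SVP in the gas phase; how far a bond has come is measured by the share made of its change in Wiberg bond order from end to end of the path. This step's barrier is 3.1 kcal/mol and its reaction energy -63.3 kcal/mol. The saddle point in numbers: C2-C3 2.27 Å (bond order 0.26) and N8-C7 2.64 Å (bond order 0.13). On the mean the two forming bonds have come 18% of their way at the saddle point; the 273 steps of its class computed alike show a median of 23%, eight of ten between 19% and 26%: this step lies at the lower edge of that span, within a point of its end. Halved at the median of their reaction energies, -56.0 kcal/mol, these steps show a median of 22% at the saddle points of the more downhill half and of 25% in the other half: in this class the bonds have come less far at the saddle points of the more downhill steps; this step is of the more downhill half. Three classes, computed alike and ordered by their median reaction energies, each with that median and, behind it, the median of how far the bonds have come at its saddle points: this step's class, 273 steps: -56.0 kcal/mol, 23%; a [3,3]-sigmatropic rearrangement of an allylic cyanate or thiocyanate to an isocyanate or isothiocyanate, 162 steps: -29.8 kcal/mol, 38%; a 1,5-electrocyclisation of a vinyldiazo compound to a 3H-pyrazole, 58 steps: -2.4 kcal/mol, 41%. Eight of ten or more of the steps of this step's class keep within 4 points of its median; allow for as much on a next step of the class; less far the more downhill that next step is. At the more reliable ωB97M-V/def2-TZVP the median reaction energy for the 1,5-electrocyclisation of a vinyldiazo compound to a 3H-pyrazole would be about -9 kcal/mol in place of -2.4 kcal/mol.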